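Hydrogen is the sole substituent on the reacting carbons of `[CH:7]#[N+:6][CH2-:4].[CH2:1]=[O:9]>>[CH:7]1=[N:6][CH2:4][O:9][CH2:1]1`: one on C7, two on C4 and two on C1. The step drawn here, read from left to right, is a 1,3-dipolar cycloaddition of a nitrile ylide to a carbonyl group.

Two molecules stand on the left. The ylide `[CH:7]#[N+:6][CH2-:4]` is a chain of three heavy atoms, in which C7 is tied to N6 by a triple bond, N6 carries the formal positive charge and C4 carries the formal negative charge. The partner `[CH2:1]=[O:9]` is formaldehyde, with C1 and O9 joined by a double bond. One molecule stands on the right: `[CH:7]1=[N:6][CH2:4][O:9][CH2:1]1`, a five-membered ring of C7, N6, C4, O9 and C1. Two bonds are new on this side. C7-C1 forms between the methine end of the ylide and the carbonyl carbon, and C4-O9 forms between the methylene end of the ylide and the carbonyl oxygen. No bond breaks as drawn. C1-O9 drops to a single bond, and the triple bond of the ylide appears as a double bond in the ring. The product carries neither of the two formal charges.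

Throughout this class two molecules become one; the geometries, the harmonic frequencies and the energies all come from one level, B3LYP-D3(BJ)/def2-SVP in the gas phase; the two reaction energies told here are taken between the separate, relaxed molecules of the two sides, as the product side's energy less the reactant side's; each species counts as an ideal gas at 1 atm, 298.15 K. For this step the calculation gives a reaction energy of -59.4 kcal/mol in electronic energy and of -41.2 kcal/mol in free energy: its correction is +18.2 kcal/mol. By itself the entropy term is +13.0 kcal/mol: of two molecules' translation and rotation only one molecule's is left in the product; the rest of the correction, +5.2 kcal/mol, is zero-point energy and thermal enthalpy. Whatever the class, over 22,021 computed steps in which two molecules become one, the largest with 28 non-hydrogen atoms, +18.1 kcal/mol is the median correction, and from +16.1 kcal/mol to +19.7 kcal/mol lie four in five; where no class is known, add 18.1 kcal/mol to the electronic reaction energy and keep a margin of 2.0 kcal/mol. That margin comes from the classes counted, most of them cycloadditions, and does not hold for every class: many steps that join two molecules add only about 15 kcal/mol. In this one class 51 steps are counted: median correction +19.9 kcal/mol, four fifths of them between +18.4 kcal/mol and +20.6 kcal/mol; this step's own correction lies under that range. The class's rule gives a further step's reaction energy in free energy as its electronic reaction energy plus 19.9 kcal/mol, give or take 1.5 kcal/mol, as far as that range reaches from the median; neither margin says how accurate a reaction energy is at this level: each measures the spread of the correction. Worked on this step, the rule by the count of molecules gives -41.3 kcal/mol; computed: -41.2 kcal/mol; 0.1 kcal/mol apart, inside the count's margin of 2.0 kcal/mol. Worked with the class's median, -59.4 kcal/mol plus 19.9 kcal/mol comes to -39.5 kcal/mol, 1.7 kcal/mol from the computed -41.2 kcal/mol, outside the class's margin of 1.5 kcal/mol; of the two the rule by the count of molecules lands nearer.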